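In `[CH2:4]=[S+:3][O-:2]` the carbon C4 is a methylene end bearing two hydrogens, and the sulfur S3 next to it has one further neighbour, the oxygen O2; S3 bears a formal positive charge and O2 a formal negative charge. In `C[C:8]#[C:9]C(F)F` the two alkyne carbons bear different groups: C8 carries a methyl group and C9 a difluoromethyl group, whose carbon bears two fluorines and one hydrogen. The reaction as drawn is `[CH2:4]=[S+:3][O-:2].C[C:8]#[C:9]C(F)F>>C[C:8]1=[C:9](C(F)F)[O:2][S:3][CH2:4]1`. As drawn, from left to right, this step is a 1,3-dipolar cycloaddition of a sulfine (a thiocarbonyl oxide) to an alkyne.

The chain C4, S3, O2 of the sulfine has two ends, C4 and O2. The alkyne offers C8 and C9, joined by a triple bond. The labels pair these atoms: C4 joins C8, the alkyne carbon with the methyl group, and O2 joins C9, the alkyne carbon with the difluoromethyl group. Two bonds form in this step, C4-C8 and O2-C9. The drawn double bond C4-S3 drops to a single bond, and the triple bond C8-C9 drops to a double bond. No bond to hydrogen or fluorine changes in the drawn structures. At the saddle point the reacting atoms form a ring of five atoms. What is new in `C[C:8]1=[C:9](C(F)F)[O:2][S:3][CH2:4]1` is a five-membered ring holding the double bond C8-C9, with neutral S3 and O2. In this ring C9 bears O2 and the difluoromethyl group, C8 bears C4 and the methyl group, and S3 stands between O2 and C4.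

Counted from the complex of the two partners: electronic energies, gas phase, geometries from B3LYP-D3(BJ)/def2-SVP throughout. +7.2 kcal/mol: by so much this step's barrier moves from B3LYP-D3(BJ)/def2-SVP, 18.9 kcal/mol, to ωB97M-V/def2-TZVP, 26.1 kcal/mol. The class's own record, 40 steps computed alike: a median move of +6.9 kcal/mol, eight of ten from +5.9 kcal/mol to +7.6 kcal/mol: this step lies inside that span. Add the class's median to a barrier at B3LYP-D3(BJ)/def2-SVP: in eight of ten or more of these steps the sum lay within 1.0 kcal/mol of the barrier at ωB97M-V/def2-TZVP; on a next step of the class allow for as much. Tried on this step: 25.8 kcal/mol expected, 26.1 kcal/mol found at ωB97M-V/def2-TZVP: off by 0.3 kcal/mol, inside the allowance.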